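Between the labelled atoms of `C[C:4](=[O:8])[N-:1][N+:9]#[C:5]C(F)(F)F>>C[c:4]1[o:8][c:5](C(F)(F)F)[n:9][n:1]1`, one bond has to be made, C5-O8, and none has to be broken outright. As drawn, from left to right, this step is a ring closure of an N-acyl nitrile imine to a 1,3,4-oxadiazole.

The reactant is an open chain in which O8, C4, N1, N9 and C5 are linked in that order. C4 carries a methyl group and a double bond to O8, and these make up an acetyl group on N1. N1 bears a formal negative charge and no hydrogen. N9 bears a formal positive charge and is joined to C5 by a triple bond. C5 has two neighbours, N9 and the carbon of a trifluoromethyl group. The two formal charges cancel, and the molecule is neutral overall. O8 and C5 stand at the two ends of the reacting chain and are not bonded to each other in the reactant. The new C5-O8 bond joins these ends, and a five-membered ring closes from O8, C4, N1, N9 and C5. No atom enters or leaves: reactant and product are isomers. In the same step, C4-O8 drops to a single bond and N1-C4 rises to a double bond. With the bonds of the ring written as localised, C5-N9 is a double bond in the product, and N9-N1 links the two adjacent ring nitrogens. The product bears no formal charges. O8 now has two ring neighbours, C4 and C5, while C4 keeps its methyl group and C5 keeps its trifluoromethyl group as the two substituents on the ring.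

Electronic energies in the gas phase, barriers from the reactant at its lowest located minimum; both levels on geometries from B3LYP-D3(BJ)/def2-SVP. 8.5 kcal/mol at B3LYP-D3(BJ)/def2-SVP, 6.3 kcal/mol at ωB97M-V/def2-TZVP: this step's barrier moves by -2.2 kcal/mol between the two. The class's own record, 44 steps computed alike: a median move of -1.4 kcal/mol, eight of ten from -2.2 kcal/mol to -1.3 kcal/mol: this step lies at the lower edge of that span. The barrier at B3LYP-D3(BJ)/def2-SVP with the class's median added came within 0.8 kcal/mol of the barrier at ωB97M-V/def2-TZVP in eight of ten or more of these steps: allow for as much on a next step of the class. For this step too the sum came within the allowance: 7.1 kcal/mol, 0.8 kcal/mol from its barrier at ωB97M-V/def2-TZVP.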